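`COC(=O)[C@H]1[C@H](C(F)(F)F)[C@@H:1]2[C:8](=O)[O:4][C@H:7]1[CH:2]=[CH:6]2>>O=[C:8]=[O:4].COC(=O)[C@H]1[C@H](C(F)(F)F)[CH:1]=[CH:6][CH:2]=[CH:7]1`

`COC(=O)[C@@H]1[C@@H]([N+](=O)[O-])[C@H:1]2[C:8](=O)[O:4][C@@H:7]1[CH:2]=[CH:6]2>>O=[C:8]=[O:4].COC(=O)[C@@H]1[C@@H]([N+](=O)[O-])[CH:1]=[CH:6][CH:2]=[CH:7]1`

Taken from left to right as drawn, each of the two reactions is a retro-Diels-Alder loss of carbon dioxide from the bicyclic adduct of a 2-pyrone and an alkene.

The trifluoromethyl member and the nitro member share one core: each left-hand side is a single bridged bicycle that carries a methyl ester and holds a lactone, and each right-hand side is two separate molecules. The bridgeheads of the bicycle are C1 and C7. Three links of two atoms join them. In the lactone link, C8 is bonded to C1 and O4 to C7. In the alkene link, C6 is bonded to C1 and C2 to C7. The third link is a saturated one of two unlabelled carbons: the carbon bonded to C7 bears the ester group, and the carbon bonded to C1 bears the group that differs.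

The right-hand side of each reaction has carbon dioxide, built from C8, O4 and the lactone's carbonyl oxygen, beside a six-membered carbon ring with two double bonds. The bonds C1-C8 and C7-O4 are gone. C1-C6 rises to a double bond, C2-C7 rises to a double bond, and O4-C8 rises to a double bond. C6-C2 drops to a single bond.

The one change from member to member is the trifluoromethyl group against the nitro group. On both sides of each reaction, this group stands on the unlabelled carbon next to C1, an atom whose bonds change; the carbon that bears it has no bond on the lists above.

A difference of 1.0 kcal/mol or less is too close to call; above that, the lower reaction energy is the more negative or less positive one; structures are not part of the comparison: reactants and products are those optimised at B3LYP-D3(BJ)/def2-SVP for both levels; the reaction energies compared are electronic ones, for the gas phase; right-hand side less left-hand side, taken between the separate, relaxed molecules of the two sides: that is either member's reaction energy.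

At M06-2X/def2-TZVP, -4.3 kcal/mol is computed as the reaction energy of the trifluoromethyl member, -6.6 kcal/mol as that of the nitro member; the nitro member's reaction energy is the lower of the two, by 2.3 kcal/mol.

At ωB97M-V/def2-TZVP the reaction energy of the trifluoromethyl member is -2.4 kcal/mol and that of the nitro member -4.6 kcal/mol; the nitro member's reaction energy is the lower of the two, by 2.2 kcal/mol.

The nitro member's reaction energy less the trifluoromethyl member's equals the energy of an exchange on paper, in which the nitro member's reaction runs forwards and the trifluoromethyl member's backwards.

Between M06-2X/def2-TZVP and ωB97M-V/def2-TZVP the shifts in reaction energy are +1.9 kcal/mol for the trifluoromethyl member, +2.0 kcal/mol for the nitro member; the difference reads -2.3 kcal/mol at M06-2X/def2-TZVP and -2.2 kcal/mol at ωB97M-V/def2-TZVP and so changes by 0.1 kcal/mol.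

In this class, where 115 pairs of 117 reactions are counted, one reaction energy shifts by 1.5 kcal/mol and a pair's difference by 0.2 kcal/mol (median sizes); in eight pairs out of ten the difference changes by 0.4 kcal/mol at most; ranking is possible at M06-2X/def2-TZVP for 62 pairs: at ωB97M-V/def2-TZVP the ranking comes out the same in 58, opposite in none, too close to call in 4; the pairs counted for the class include this pair.

On a further pair from this class, no correction is applied: the difference at M06-2X/def2-TZVP is taken over at ωB97M-V/def2-TZVP, and eight times out of ten that misses by 0.4 kcal/mol or less; of the 62 ranked pairs the ranking survives in 58; one reaction energy alone shifts by 1.5 kcal/mol in the median, at least double the 0.2 kcal/mol of a difference; the counts compare one setting with the other and give no verdict on either level.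

For this pair the rule is off by 0.1 kcal/mol, a miss within the 0.4 kcal/mol that covers eight pairs in ten; the ranking is the same both times: the nitro member lies lower at M06-2X/def2-TZVP and at ωB97M-V/def2-TZVP.

How often such an estimate holds was counted on some computed cases of the class; for further cases it may hold less often.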